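A review of this case begins with what was available to the forecaster. It could see the two structures, the bonds that change, the level and the medium, and it could see no number of the calculation. The step as drawn is `C=C(OC)/[CH:3]=[CH:9]\[CH:6]=[CH:1]/[CH2:5]C>>C=C(OC)[CH2:3]/[CH:9]=[CH:6]\[CH:1]=[CH:5]\C`. The step drawn here, read from left to right, is a [1,5]-sigmatropic hydrogen shift.

Reading the labels, H5 stands on C5, a carbon that also bears a methyl group. C5 is bonded to C1, and the chain continues through C6 and C9 to C3. C3 carries a carbon that bears the methoxy group and a terminal methylene. In the reactant C1-C6 and C9-C3 are drawn double, while C5-C1 and C6-C9 are drawn single. In the product C5-C1 and C6-C9 are drawn double, and C1-C6 and C9-C3 are drawn single. H5-C5 breaks and H5-C3 forms.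

From these structures one would expect the hydrogen to travel between the two chain ends. The forecaster reasoned that both ends would be secondary centres at the transition state. It concluded that the two partial bonds to H5 should be nearly equal. The forecaster expected a central transition state, with H5-C3 marginally shorter because the methoxyvinyl group should stabilise that end. The forecaster argued that a carbon-hydrogen bond would have to be largely broken on the way up, and that the methoxy substituent would lower the barrier slightly.

The height of the climb is the first matter to settle. Barriers are counted from the reactant at its lowest located minimum; unless something else is named they are given in electronic energy, in the gas phase, at ωB97M-V/def2-TZVP//B3LYP-D3(BJ)/def2-SVP. On the geometries optimised at B3LYP-D3(BJ)/def2-SVP, the saddle point's and those of the minima on both sides, the barrier in electronic energy above the reactant at its lowest located minimum in the gas phase comes to 37.1 kcal/mol at B3LYP-D3(BJ)/def2-SVP, 38.0 kcal/mol at B3LYP-D3(BJ)/def2-TZVP, 38.9 kcal/mol at M06-2X/6-31G(d), 34.9 kcal/mol at PBE0-D3(BJ)/def2-SVP and 38.4 kcal/mol at ωB97M-V/def2-TZVP. The blind forecast of 34.0 kcal/mol for the barrier in electronic energy above the reactant at its lowest located minimum at ωB97M-V/def2-TZVP//B3LYP-D3(BJ)/def2-SVP in the gas phase lies 4.4 kcal/mol under the calculated value.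

The surrounding medium enters through continuum models. Going from the gas phase to the SMD (solvation model based on density) continuum model of acetonitrile at B3LYP-D3(BJ)/def2-SVP, in electronic energy, moves the barrier, counted from the reactant at its lowest located minimum, by 0.6 kcal/mol, which counts as about the same. Likewise, going from the gas phase to the SMD (solvation model based on density) continuum model of toluene at B3LYP-D3(BJ)/def2-SVP, in electronic energy, moves the barrier, counted from the reactant at its lowest located minimum, by 0.3 kcal/mol, which counts as about the same. Across the whole step the calculation places a reaction energy of -1.2 kcal/mol in electronic energy between the separate, relaxed molecules of the two sides at ωB97M-V/def2-TZVP//B3LYP-D3(BJ)/def2-SVP in the gas phase.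

The geometry of the saddle point comes next, beginning with the bond that H5 leaves. The optimised structures give an H5-C5 distance of 1.10 Å at the reactant end of the path and an H5-C5 distance of 1.42 Å at the transition state. The forecast of 1.44 Å for H5-C5 is 0.02 Å longer than the calculated value and counts as a hit. The receiving side spans an H5-C3 distance of 1.10 Å at the product end of the path and an H5-C3 distance of 1.47 Å at the transition state. The forecast of 1.42 Å for H5-C3 is 0.05 Å shorter than the calculated value and counts as a hit. Set side by side, H5-C3 at the transition state, 1.47 Å, is longer than H5-C5, 1.42 Å.

For a view of the bonding, bond orders are Wiberg bond orders in the IAO basis and charges are IAO charges, at B3LYP-D3(BJ)/def2-SVP. Around the migrating hydrogen the saddle point has H5-C3 with a bond order of 0.42 at the transition state and H5-C5 with a bond order of 0.47. In the carbon chain the calculation places C5-C1 with a bond order of 1.38 and C6-C9 with a bond order of 1.50. Beside them come C1-C6 with a bond order of 1.42 and C9-C3 with a bond order of 1.32.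

The charges of the atoms in the shift start with 0.13 e on H5 at the reactant end of the path and 0.13 e on H5 at the transition state. The carbon that gives up the hydrogen has -0.23 e on C5 at the reactant end of the path and -0.18 e on C5 at the transition state. The carbon that receives it has -0.15 e on C3 at the reactant end of the path and -0.21 e on C3 at the transition state.

The motion across the saddle point carries a single imaginary frequency of 1508i cm-1. H5-C3 makes up 49% of the stretching of the two forming and breaking bonds in the imaginary mode, and H5-C5 makes up 51% of the stretching of the two forming and breaking bonds in the imaginary mode. Along the path the bonds change in one stage, and along the path H5-C5 and H5-C3 change together.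

There remains the position of the transition state on the path. Here H5-C3 has covered 46% of the way to its product bond order at the transition state, and H5-C5 has covered 50% of the way to its product bond order. The two forming and breaking bonds have made 48% of their change in bond order on average. The blind forecast that the transition state would be central holds: the transition state is central.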